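`[CoH:5]<-1(<-[CH:6](=[CH2:4]1)Cc1c(ccc(/C=C/C(/C=C/c2cc(ccc2)Br)=O)c1)OC)(<-[P:3](C)(C)c1ccccc1)(<-[C-:1]#[O+])<-[C-]#[O+]`

Next to the metal Co5 stand the hydride H5 and the alkene C4-C6 in this step: `[CoH:5]<-1(<-[CH:6](=[CH2:4]1)Cc1c(ccc(/C=C/C(/C=C/c2cc(ccc2)Br)=O)c1)OC)(<-[P:3](C)(C)c1ccccc1)(<-[C-:1]#[O+])<-[C-]#[O+]>>[Co:5]([CH2:4][CH2:6]Cc1c(OC)ccc(/C=C/C(/C=C/c2cccc(c2)Br)=O)c1)(<-[C-:1]#[O+])(<-[C-]#[O+])<-[P:3](C)(c1ccccc1)C`. In the starting complex Co5 bears dimethylphenylphosphine and two carbon monoxide ligands. C4 is a terminal methylene. C6 carries a methylene link to a benzene ring with a methoxy group, and that ring bears a dienone chain ending in a bromophenyl group. In the end drawing C4 is an alkyl carbon bonded to Co5, and C6 links it to the benzylic methylene. The methoxy group, the dienone chain and the bromine stay untouched on either side of the step. What happens here is a hydride shift from cobalt to the inner carbon of a bound alkene. C6-H5 forms while Co5-H5 and Co5-C6 turn into an agostic contact. Both energies and geometries were computed with OrbMol v2, which is a neural network potential; OrbMol v2 imitates ωB97M-V/def2-TZVPD, and a small network taught at that level on similar steps corrected both geometries and energies.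

The drawing leaves several matters open. Which group stands beside the hydride on cobalt? On Co5, P3 starts beside H5. How does the alkene lie against the hydride at the outset? The alkene starts turned across the bond from Co5 to H5 and must line up on the way. Does the migrating hydrogen part from the metal altogether? The drawing omits it, but at the end H5 and C6 are still held by Co5, an agostic contact. Which spin state do the calculated structures carry? All three points were computed with paired spins, as a singlet. What of other arrangements around cobalt? Forms with the ligands rearranged were not computed.

The geometry begins with the new contact at carbon. At the saddle point C6-H5 is 1.63 Å, in the product form 1.16 Å. The metal then loosens its hold on the hydrogen and the inner carbon. Co5-H5 is 1.47 Å in the reactant form, 1.50 Å at the saddle point and 1.77 Å in the product form. Co5-C6 moves from 2.06 Å through 2.11 Å in the transition state to 2.24 Å. The alkene carbons tell their own part of the story. In the reactant form C6-C4 is 1.40 Å, at the transition state 1.41 Å, in the product form 1.51 Å. From the metal, the terminal carbon and a carbonyl carbon offer further views. At the saddle point Co5-C4 is 2.05 Å, in the product form 1.95 Å. In the reactant form Co5-C1 is 1.80 Å, at the saddle point 1.76 Å, in the product form 1.76 Å. Angles complete the picture of the saddle region. The angle C4-Co5-H5 measures 87° in the transition state, and at the saddle point the angle Co5-H5-C6 comes to 85°.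

The energies come last. Counting starts at the starting minimum, with gas-phase electronic energy. The path from the reactant form to the product form crosses a saddle point 7.7 kcal/mol above the start. One initial conformer underlies the barrier. The end lies 1.0 kcal/mol below the start. The electronic energies include no zero-point energy, while a hydrogen moves in this step. The calculation did not choose which carbon ends on cobalt; the drawing set it.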